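How high is the barrier of this step, and how much does the number differ from one level of theory to another?

Start with the ring of five reacting atoms at the saddle point, in this reaction: `[CH:1]#[N+:5][NH-:4].Clc1cccc(C[C:9]#[CH:7])c1>>Clc1cccc(C[c:9]2[nH:4][n:5][cH:1][cH:7]2)c1`. Going round, that ring runs C1, N5, N4, C9, C7 and back to C1.

Now read the two partners from the drawing. In `[CH:1]#[N+:5][NH-:4]` the carbon C1 is triply bonded to N5, which carries the positive charge, and N5 is joined to N4, which carries the negative charge and one hydrogen. In `[CH:7]#[C:9]Cc1cccc(Cl)c1` the triple bond joins C7, the end carbon with its hydrogen, to C9, which bears the methylene link to the chlorophenyl ring. Two bonds form, C1-C7 and N4-C9, and the product `Clc1cccc(Cc2ccn[nH]2)c1` holds all five atoms in one new ring. As drawn, from left to right, this step is a 1,3-dipolar cycloaddition of a nitrile imine to an alkyne.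

The saddle point and the minima on both sides were optimised at B3LYP-D3(BJ)/def2-SVP, and every other level here is a single point on those geometries. Two questions stay open. How high does the saddle point stand above the separated molecules? And how far apart do the levels put that barrier and the reaction energy?

To fix the bookkeeping, unless the sentence names something else, read every energy as electronic energy at B3LYP-D3(BJ)/def2-SVP in the gas phase and every barrier as measured from the separated molecules. The calculation gives a 4.3 kcal/mol barrier at B3LYP-D3(BJ)/def2-SVP in the gas phase, in electronic energy, above the separated molecules. Over the whole step it returns a -111.3 kcal/mol reaction energy at B3LYP-D3(BJ)/def2-SVP in the gas phase, in electronic energy, between the separate, relaxed molecules of the two sides.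

Take the basis set next. This single point yields a 6.8 kcal/mol barrier at B3LYP-D3(BJ)/def2-TZVP//B3LYP-D3(BJ)/def2-SVP in the gas phase, in electronic energy, above the separated molecules. Beside it stands a -103.1 kcal/mol reaction energy at B3LYP-D3(BJ)/def2-TZVP//B3LYP-D3(BJ)/def2-SVP in the gas phase, in electronic energy, between the separate, relaxed molecules of the two sides. From B3LYP-D3(BJ)/def2-SVP to B3LYP-D3(BJ)/def2-TZVP//B3LYP-D3(BJ)/def2-SVP the barrier, counted from the separated molecules, rises by 2.5 kcal/mol; both barriers are in electronic energy in the gas phase.

What of the dispersion term? Dropping that term from the level of the geometries leaves the basis set in place. That single point yields a 10.4 kcal/mol barrier at B3LYP/def2-SVP//B3LYP-D3(BJ)/def2-SVP in the gas phase, in electronic energy, above the separated molecules, and for the whole step there is a -105.9 kcal/mol reaction energy at B3LYP/def2-SVP//B3LYP-D3(BJ)/def2-SVP in the gas phase, in electronic energy, between the separate, relaxed molecules of the two sides. In the other direction, at B3LYP-D3(BJ)/def2-SVP, in electronic energy, the D3(BJ) dispersion term lowers the barrier, counted from the separated molecules, by 6.1 kcal/mol.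

Another basis set comes next, again with the dispersion term left out. Here the calculation has a 9.0 kcal/mol barrier at B3LYP/6-31G(d)//B3LYP-D3(BJ)/def2-SVP in the gas phase, in electronic energy, above the separated molecules. For the whole step it has a -106.8 kcal/mol reaction energy at B3LYP/6-31G(d)//B3LYP-D3(BJ)/def2-SVP in the gas phase, in electronic energy, between the separate, relaxed molecules of the two sides. From B3LYP-D3(BJ)/def2-SVP to B3LYP/6-31G(d)//B3LYP-D3(BJ)/def2-SVP the barrier, counted from the separated molecules, rises by 4.7 kcal/mol; both barriers are in electronic energy in the gas phase.

Two levels remain, each with a different functional. One single point yields a 5.7 kcal/mol barrier at M06-2X/6-31G(d)//B3LYP-D3(BJ)/def2-SVP in the gas phase, in electronic energy, above the separated molecules. Its partner for the whole step is a -117.1 kcal/mol reaction energy at M06-2X/6-31G(d)//B3LYP-D3(BJ)/def2-SVP in the gas phase, in electronic energy, between the separate, relaxed molecules of the two sides. From B3LYP-D3(BJ)/def2-SVP to M06-2X/6-31G(d)//B3LYP-D3(BJ)/def2-SVP the barrier, counted from the separated molecules, rises by 1.4 kcal/mol; both barriers are in electronic energy in the gas phase.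

The last single point yields a 7.7 kcal/mol barrier at ωB97M-V/def2-TZVP//B3LYP-D3(BJ)/def2-SVP in the gas phase, in electronic energy, above the separated molecules. With it comes a -112.1 kcal/mol reaction energy at ωB97M-V/def2-TZVP//B3LYP-D3(BJ)/def2-SVP in the gas phase, in electronic energy, between the separate, relaxed molecules of the two sides. From B3LYP-D3(BJ)/def2-SVP to ωB97M-V/def2-TZVP//B3LYP-D3(BJ)/def2-SVP the barrier, counted from the separated molecules, rises by 3.4 kcal/mol; both barriers are in electronic energy in the gas phase.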